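`c1coc(/[N:5]=[CH:1]/[CH:4]=[N+:3]=[N-:9])c1`

The furan ring sits directly on N5, the imine nitrogen, through the ring carbon next to the furan oxygen. N5 is double-bonded to C1, which carries one hydrogen. C1 is joined by a single bond to C4, which also carries one hydrogen and bears the diazo group, drawn with a positive charge on N3 and a negative charge on the terminal N9. The reaction as drawn is `c1coc(/[N:5]=[CH:1]/[CH:4]=[N+:3]=[N-:9])c1>>c1coc(-[n:5]2[n:9][n:3][cH:4][cH:1]2)c1`. As drawn, from left to right, this step is a ring closure of an alpha-diazoimine to a 1,2,3-triazole. The triazole ring of the product holds five atoms, N5, C1, C4, N3 and N9, and the furan ring stays on N5. N5-N9 is the one bond that forms, and none breaks. C1-C4 gains double-bond character, and N5-C1 and C4-N3 drop to single bonds. How high is the saddle point between the open chain and the ring? How does the quoted height depend on the kind of energy chosen for it? Where does the step end?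

What follows is electronic energy at ωB97M-V/def2-TZVP on geometries from B3LYP-D3(BJ)/def2-SVP in the gas phase wherever nothing else is named, with each barrier counted from the minimum at the reactant end of the path. The saddle point stands at a 10.7 kcal/mol barrier in electronic energy above the minimum at the reactant end of the path at ωB97M-V/def2-TZVP//B3LYP-D3(BJ)/def2-SVP in the gas phase. Zero-point energy is the next term to add, and the step then shows a 10.7 kcal/mol barrier in electronic energy with zero-point energy above the minimum at the reactant end of the path at ωB97M-V/def2-TZVP//B3LYP-D3(BJ)/def2-SVP in the gas phase. The enthalpy of activation is the enthalpy of the transition state minus that of the reactant minimum, which adds thermal energy to the zero-point-corrected electronic energy difference. Enthalpy places the step at a 10.0 kcal/mol barrier in enthalpy above the minimum at the reactant end of the path at ωB97M-V/def2-TZVP//B3LYP-D3(BJ)/def2-SVP in the gas phase. Free energy comes next, and the harmonic treatment yields an 11.4 kcal/mol barrier in free energy (harmonic, 1 atm) above the minimum at the reactant end of the path at ωB97M-V/def2-TZVP//B3LYP-D3(BJ)/def2-SVP in the gas phase. Changing the standard state brings an 11.4 kcal/mol barrier in free energy (harmonic, 1 M) above the minimum at the reactant end of the path at ωB97M-V/def2-TZVP//B3LYP-D3(BJ)/def2-SVP in the gas phase. The treatment of the low modes is the next variable, and it leads to an 11.3 kcal/mol barrier in free energy (low modes after Grimme, 1 atm) above the minimum at the reactant end of the path at ωB97M-V/def2-TZVP//B3LYP-D3(BJ)/def2-SVP in the gas phase. Changing the standard state once again gives an 11.3 kcal/mol barrier in free energy (low modes after Grimme, 1 M) above the minimum at the reactant end of the path at ωB97M-V/def2-TZVP//B3LYP-D3(BJ)/def2-SVP in the gas phase.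

The path ends with a reaction energy in electronic energy between the minima at the two ends of the path at B3LYP-D3(BJ)/def2-SVP in the gas phase that comes to -11.1 kcal/mol. The same path carries a reaction energy in electronic energy between the minima at the two ends of the path at ωB97M-V/def2-TZVP//B3LYP-D3(BJ)/def2-SVP in the gas phase that comes to -17.6 kcal/mol.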